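`O=[C:6]([N:1]=[N+:5]=[N-:7])[CH2:3]C1CC1`

How high is the barrier of this step, and how far does that number differ from one level of theory to another?

Let us read the structures first. The carbonyl carbon C6 carries the oxygen, the methylene carbon C3 and a chain of three nitrogens that starts at N1 and runs through N5, with its formal plus charge, to N7, with its formal minus charge. C3 in turn sits on a three-membered carbon ring. Here is the step as drawn: `O=[C:6]([N:1]=[N+:5]=[N-:7])[CH2:3]C1CC1>>[N:7]#[N:5].O=[C:6]=[N:1][CH2:3]C1CC1`. The new bond is C3-N1, while C3-C6 breaks and N1-N5 breaks. C6-N1 rises to a double bond, N5-N7 rises to a triple bond, and N5 and N7 leave as a molecule of their own. The step drawn here, read from left to right, is a Curtius rearrangement.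

The saddle point and the minima on both sides were optimised at B3LYP-D3(BJ)/def2-SVP in gas phase, and every other level here is a single point on those geometries. That leaves three questions. How high is the barrier at the level of the geometries? What do the other levels give for this same saddle point? How far does each of them differ from the first number?

Let us begin with the convention: what follows is electronic energy at B3LYP-D3(BJ)/def2-SVP in the gas phase wherever nothing else is named, with each barrier counted from the reactant at its lowest located minimum. For this step the calculation gives a barrier of 34.9 kcal/mol in electronic energy above the reactant at its lowest located minimum at B3LYP-D3(BJ)/def2-SVP in the gas phase. Now for the single points, taken one after another. The first brings a barrier of 30.0 kcal/mol in electronic energy above the reactant at its lowest located minimum at B3LYP-D3(BJ)/6-31G(d)//B3LYP-D3(BJ)/def2-SVP in the gas phase. Next comes a barrier of 40.1 kcal/mol in electronic energy above the reactant at its lowest located minimum at PBE0-D3(BJ)/def2-SVP//B3LYP-D3(BJ)/def2-SVP in the gas phase. After that stands a barrier of 31.7 kcal/mol in electronic energy above the reactant at its lowest located minimum at M06-2X/6-31G(d)//B3LYP-D3(BJ)/def2-SVP in the gas phase. The same saddle point then carries a barrier of 29.1 kcal/mol in electronic energy above the reactant at its lowest located minimum at M06-2X/6-311+G(d,p)//B3LYP-D3(BJ)/def2-SVP in the gas phase. The series closes with a barrier of 26.9 kcal/mol in electronic energy above the reactant at its lowest located minimum at ωB97M-V/def2-TZVP//B3LYP-D3(BJ)/def2-SVP in the gas phase.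

What about the two sides of the reaction, once the products have parted? Start with a -44.0 kcal/mol reaction energy in electronic energy between the separate, relaxed molecules of the two sides at B3LYP-D3(BJ)/def2-SVP in the gas phase. Next stands a -45.0 kcal/mol reaction energy in electronic energy between the separate, relaxed molecules of the two sides at B3LYP-D3(BJ)/6-31G(d)//B3LYP-D3(BJ)/def2-SVP in the gas phase, and beside it a -39.7 kcal/mol reaction energy in electronic energy between the separate, relaxed molecules of the two sides at PBE0-D3(BJ)/def2-SVP//B3LYP-D3(BJ)/def2-SVP in the gas phase. Then comes a -49.7 kcal/mol reaction energy in electronic energy between the separate, relaxed molecules of the two sides at M06-2X/6-31G(d)//B3LYP-D3(BJ)/def2-SVP in the gas phase, and after it a -53.6 kcal/mol reaction energy in electronic energy between the separate, relaxed molecules of the two sides at M06-2X/6-311+G(d,p)//B3LYP-D3(BJ)/def2-SVP in the gas phase. The series closes with a -52.9 kcal/mol reaction energy in electronic energy between the separate, relaxed molecules of the two sides at ωB97M-V/def2-TZVP//B3LYP-D3(BJ)/def2-SVP in the gas phase.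

Now back to the barrier, and to the last question, with the levels in the same order. To begin, in electronic energy in the gas phase, the change from B3LYP-D3(BJ)/def2-SVP to B3LYP-D3(BJ)/6-31G(d)//B3LYP-D3(BJ)/def2-SVP lowers the barrier, counted from the reactant at its lowest located minimum, by 4.8 kcal/mol. Next, in electronic energy in the gas phase, the change from B3LYP-D3(BJ)/def2-SVP to PBE0-D3(BJ)/def2-SVP//B3LYP-D3(BJ)/def2-SVP raises the barrier, counted from the reactant at its lowest located minimum, by 5.3 kcal/mol. Then, in electronic energy in the gas phase, the change from B3LYP-D3(BJ)/def2-SVP to M06-2X/6-31G(d)//B3LYP-D3(BJ)/def2-SVP lowers the barrier, counted from the reactant at its lowest located minimum, by 3.2 kcal/mol. After that, in electronic energy in the gas phase, the change from B3LYP-D3(BJ)/def2-SVP to M06-2X/6-311+G(d,p)//B3LYP-D3(BJ)/def2-SVP lowers the barrier, counted from the reactant at its lowest located minimum, by 5.8 kcal/mol. Finally, in electronic energy in the gas phase, the change from B3LYP-D3(BJ)/def2-SVP to ωB97M-V/def2-TZVP//B3LYP-D3(BJ)/def2-SVP lowers the barrier, counted from the reactant at its lowest located minimum, by 7.9 kcal/mol.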